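What could the forecaster see, and what was hidden? It saw the drawn reaction `N[c:4]1[cH:1][c:9](=O)o[nH:3]1>>N[C:4]#[CH:1].O=[C:9]1O[NH:3]1`, the bonds that change, and the question asked. It saw no energy, no distance and no bond order.

The structures alone say this much. The reactant `N[c:4]1[cH:1][c:9](=O)o[nH:3]1` is a ring of five atoms that carries an amino group on C4 and a carbonyl group at C9. C9-C1 breaks and N3-C4 breaks, so C4 and C1 leave as the alkyne `[CH:1]#[C:4]N`. N3-C9 forms, so N3, C9 and the ring oxygen close to the ring of three atoms in `O=[C:9]1[NH:3]O1`. The reacting atoms N3, C4, C1 and C9 form a ring of four atoms at the transition state.

How high should the climb be? The forecaster reasoned that the reactant is held together by delocalization through the amino group and the carbonyl group. It reasoned that the small ring on the product side would be poorly stabilized. The forecaster concluded that giving up the conjugation while closing the small ring should cost a great deal, so it expected a very high barrier.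

Where on the path should the saddle point lie? The forecaster reasoned that the products would lie high above the reactant, so the transition state should look like them. It expected both breaking bonds to be long there.

Which of the two breaking bonds should be the longer? The forecaster argued that the amino group on C4 would stabilize positive character at C1 less than at C4. The forecaster inferred that C9-C1 should therefore be the more stretched of the two, while N3-C4 was expected to trail as N3 swings toward C9.

What has to be known to test this? The geometry comes before the energy. At the start the calculation gives a C9-C1 distance of 1.45 Å at the reactant end of the path and an N3-C4 distance of 1.39 Å. At the saddle point it gives 1.53 Å for N3-C9 and 1.57 Å for C9-C1 and 2.18 Å for N3-C4 at the transition state. The guess that C9-C1 would be the more stretched breaking bond, with N3-C4 trailing, does not hold.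

Distances are one measure; how much bonding remains is another. For that a convention is needed: the charges are IAO charges and the bond orders are of Wiberg's kind, in the IAO basis, at B3LYP-D3(BJ)/def2-SVP. On this measure, the bond order of C9-C1 at the transition state, 0.80, is larger than that of N3-C4, 0.25. The calculation also finds that N3-C4 has covered 77% of the way to its product bond order at the transition state, while C9-C1 has covered 29% of the way to its product bond order. For the new bond, N3-C9 has covered 75% of the way to its product bond order. As for the sequence, along the path N3-C4 changes before C9-C1, and along the path N3-C9 and N3-C4 change together. On the form of the whole path, the path runs in two stages through a single transition state, with no minimum between them.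

Now the energies, and again a convention comes before any value: the level is ωB97M-V/def2-TZVP//B3LYP-D3(BJ)/def2-SVP in the gas phase and the energies are given in electronic energy, unless something else is named; a barrier is counted from the minimum at the reactant end of the path. How far above the reactant do the products lie? The calculation gives a reaction energy of 81.6 kcal/mol in electronic energy between the minima at the two ends of the path at ωB97M-V/def2-TZVP//B3LYP-D3(BJ)/def2-SVP in the gas phase. And the climb itself? The calculation gives a barrier of 105.4 kcal/mol in electronic energy above the minimum at the reactant end of the path at ωB97M-V/def2-TZVP//B3LYP-D3(BJ)/def2-SVP in the gas phase.

The guesses can now be taken one at a time. On the position of the saddle point: the blind forecast that the transition state would be late holds: the transition state is late. On the bond from the carbonyl carbon: the blind forecast of 2.30 Å for C9-C1 at the transition state came out 0.73 Å too long. On the bond from nitrogen: the forecast of 2.02 Å for N3-C4 came out 0.16 Å too short. On the energy: the blind forecast of 64.0 kcal/mol for the barrier in electronic energy above the minimum at the reactant end of the path at ωB97M-V/def2-TZVP//B3LYP-D3(BJ)/def2-SVP in the gas phase came out 41.4 kcal/mol too low.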